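Two structures, nothing else: `c1ccc(-c2nc3ccccc3nc2[S@@:3]([CH2:9][CH:5]=[CH2:2])=[O:7])cc1>>n1c2c(nc(-c3ccccc3)c1[S:3][O:7][CH2:2][CH:5]=[CH2:9])cccc2`. The forecaster thought of one shift of the allyl group from sulfur to oxygen. The reaction is a [2,3]-sigmatropic shift of an allyl sulfoxide.

I read the drawing and commit to it. Sulfur bears O7, C9 and a carbon of the fused ring. A phenyl ring sits on the neighbouring ring carbon. C9-S3 breaks. C2-O7 forms. C2-C5 becomes a single bond, C5-C9 becomes double, and S3-O7 turns into a single bond.

Now the height of the barrier. The forecaster reasoned that the allylic carbon-sulfur bond was weak. It reasoned that the sulfur-oxygen unit was strongly polarised, with a nucleophilic oxygen. Both points should keep the barrier down. The forecaster judged the ring on sulfur to be strongly electron-withdrawing. Its nitrogen next to the sulfur-bearing carbon should help accept the electron density building up on sulfur. That should stabilise the developing product and lower the barrier slightly.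

Next, the lengths. The forecaster assumed that bonds to sulfur were long and easily stretched. C9-S3 should therefore be stretched well beyond its normal length at the saddle point. C2-O7 should remain long there, compared with the product. The forecaster pictured a diffuse transition state around an allyl fragment.

Now I turn to the calculation. A neural network potential named OrbMol v2 provided the geometries and energies. The measure is gas-phase electronic energy, from the starting minimum.

I take the height of the step. The computation finds a barrier that comes to 19.4 kcal/mol. The blind forecast of 18.5 kcal/mol for the barrier was 0.9 kcal/mol too low. For the two minima I note a reaction energy of -7.4 kcal/mol from one end of the path to the other. The barrier rests on a single initial conformer.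

I go on to the bonds at the transition state. Bond orders are of Wiberg's kind, by GFN2-xTB. I read C2-O7 with a bond order of 0.32 at the transition state and C9-S3 with a bond order of 0.38. Next come S3-O7 with a bond order of 1.64, C5-C9 with a bond order of 1.47 and C2-C5 with a bond order of 1.47.

Now the lengths, one bond at a time. The optimised reactant has C9-S3 at 1.84 Å at the path's start. Across from it stands C9-S3 at 2.40 Å in the transition state. The guess of 2.40 Å for C9-S3 came out right to the printed digit.

One bond remains. The computed product has C2-O7 of length 1.44 Å at the path's product end. The saddle point has C2-O7 measuring 2.05 Å at the saddle. The forecast of 2.10 Å for C2-O7 was 0.05 Å too long. The potential was built to copy ωB97M-V with def2-TZVPD. To agree with DFT on like steps, the energy of the saddle point was lowered by three tenths of a kcal/mol. The gas-phase reaction energy does not settle the direction: in solution an allylic sulfoxide is usually more stable than its sulfenate, though less so with an electron-poor ring on sulfur.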